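Study notes, one change on the alkyne. The reaction as drawn for the first member is `Clc1ccc([CH:7]=[N+:8]=[N-:3])cc1.N#CC[C:4]#[CH:9]>>N#CC[C:4]1=[CH:9][C@H:7](c2ccc(Cl)cc2)[N:8]=[N:3]1`. The diazo carbon C7 carries a hydrogen and the chlorophenyl ring, and the alkyne has a hydrogen on C9 and the cyanomethyl group on C4. The second member uses the same diazo compound, `[N-:3]=[N+:8]=[CH:7]c1ccc(Cl)cc1`, with the alkyne `[CH:9]#[C:4]C(F)F`, where the difluoromethyl group stands on C4. In the cyanomethyl group a methylene carbon links C4 to the cyano group; in the difluoromethyl group both fluorines sit on the carbon attached to C4. Two bonds form, C7-C9 and N3-C4, and the product ring has five atoms: C4, C9, C7, N8 and N3. In the same step C7-N8 drops to a single bond and C9-C4 drops to a double bond. The varied group therefore sits directly on an atom that receives a new bond.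

What should that do to the barrier? The forecaster reasoned that the filled orbital of the diazo compound would donate into the empty orbital of the alkyne. It reasoned that pulling density out of the triple bond would lower that empty orbital and the barrier. The forecaster judged that both groups would withdraw electrons only through the saturated carbon. The forecaster expected two fluorines to pull harder than one cyano group, and it expected the carbon-fluorine antibonding orbitals to help at C4, the carbon N3 would attack. It expected the cyanomethyl group to pull less at C4 itself. The forecaster concluded that the difluoromethyl member would have the lower barrier, and it guessed a size for the gap.

First the convention: energies are given in electronic energy at ωB97M-V/def2-TZVP//B3LYP-D3(BJ)/def2-SVP in the gas phase, unless something else is named, and a barrier is counted from the separated molecules. On the direction, the blind forecast that the difluoromethyl member would have the lower barrier holds: the barrier in electronic energy above the separated molecules at ωB97M-V/def2-TZVP//B3LYP-D3(BJ)/def2-SVP in the gas phase for the cyanomethyl member, 14.5 kcal/mol, is higher than that for the difluoromethyl member, 12.7 kcal/mol. The blind forecast of 1.5 kcal/mol for the gap by which the difluoromethyl member would lie below the other, both barriers taken in electronic energy above the separated molecules at ωB97M-V/def2-TZVP//B3LYP-D3(BJ)/def2-SVP in the gas phase, came out 0.3 kcal/mol too small, which counts as a hit. Read from one member to the other, the barrier in electronic energy above the separated molecules at ωB97M-V/def2-TZVP//B3LYP-D3(BJ)/def2-SVP in the gas phase of the difluoromethyl member lies 1.8 kcal/mol below that of the cyanomethyl member.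

Now each transition state, bond by bond. The charges are IAO charges and the bond orders are of Wiberg's kind, in the IAO basis, at B3LYP-D3(BJ)/def2-SVP. For the position on the path, the transition state is early in both members. The group stands on C4. The bond to ask about is N3-C4, and then C7-C9, along with the charges at their outer ends. The two members are about the same in the C7-C9 distance, the N3-C4 distance, the charge on C7 and the charge on N3, all at the transition state.

What remains is the pair of alkyne carbons. At the carbon bearing the group, the charge on C4 at the transition state of the difluoromethyl member, -0.11 e, is more negative than that at the transition state of the cyanomethyl member, -0.06 e. At the other alkyne carbon the calculation has C9 with a charge of -0.22 e at the transition state of the cyanomethyl member, beside C9 with a charge of -0.20 e at the transition state of the difluoromethyl member.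

Where does the step end? In the calculation, the reaction energy in electronic energy between the separate, relaxed molecules of the two sides at ωB97M-V/def2-TZVP//B3LYP-D3(BJ)/def2-SVP in the gas phase for the cyanomethyl member, -56.2 kcal/mol, and that for the difluoromethyl member, -56.2 kcal/mol, are about the same.

One more pair of barriers for comparison: the barrier in electronic energy above the separated molecules at B3LYP-D3(BJ)/def2-SVP in the gas phase for the cyanomethyl member, 11.1 kcal/mol, is higher than that for the difluoromethyl member, 9.7 kcal/mol.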